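`C[N+:1](=[CH2:8])[CH2-:2].CC[C:7](C)=[CH2:3]>>CC[C@:7]1(C)[CH2:2][N:1](C)[CH2:8][CH2:3]1`

`C[N+:1](=[CH2:8])[CH2-:2].CO[C:7](C)=[CH2:3]>>CO[C@@:7]1(C)[CH2:2][N:1](C)[CH2:8][CH2:3]1`

Each of the two reactions drawn here, read from left to right, is a 1,3-dipolar cycloaddition of an azomethine ylide to an alkene.

The ethyl member and the methoxy member share the same azomethine ylide: N1 carries a methyl group and a formal positive charge, is double-bonded to the methylene carbon C8, and is single-bonded to C2, a methylene carbon with a formal negative charge. The alkene in each reaction has the double bond C3-C7, with C3 a methylene end and C7 bearing a methyl group. Two bonds form in both reactions, C8-C3 and C2-C7. C8-N1 drops to a single bond, and C3-C7 drops to a single bond. The one group that is changed stands directly on C7, an atom that gains a bond: an ethyl group in the ethyl member, and a methoxy group, joined through its oxygen, in the methoxy member. Each product is a saturated five-membered ring of N1, C2, C7, C3 and C8, a pyrrolidine with a methyl group on N1 and with both the methyl group and the changed group on C7.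

Which barrier is the lower is said only for gaps over 1.0 kcal/mol; both members' barriers are counted from the separated molecules; the barriers are told in electronic energy, in the gas phase; no structure is optimised anew for either level: the geometries are those of B3LYP-D3(BJ)/def2-SVP.

At M06-2X/def2-TZVP the calculation gives 2.8 kcal/mol for the ethyl member and 6.7 kcal/mol for the methoxy member: the ethyl member has the lower one, by 3.9 kcal/mol.

The ethyl member's barrier stands at 2.6 kcal/mol and the methoxy member's at 6.7 kcal/mol at ωB97M-V/def2-TZVP; the ethyl member's is the lower by 4.1 kcal/mol.

Going from M06-2X/def2-TZVP to ωB97M-V/def2-TZVP, the barrier of the ethyl member moves by -0.2 kcal/mol, that of the methoxy member by 0.0 kcal/mol; the gap between the two, counted as the methoxy member's barrier less the ethyl member's, changes from +3.9 kcal/mol to +4.1 kcal/mol, by 0.2 kcal/mol.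

For the 93 pairs counted in this class, which 110 reactions make up, a gap moves by 0.2 kcal/mol in the median where a barrier moves by 0.2 kcal/mol (sizes alone), and by 0.4 kcal/mol or less in eight pairs of ten; among the 60 pairs with a called gap at M06-2X/def2-TZVP the order is the same at ωB97M-V/def2-TZVP for 56, the other way round for none and too close to call for 4; the count holds this pair too.

Should a further pair of this class come up, the gap at M06-2X/def2-TZVP carries over to ωB97M-V/def2-TZVP as it is, within 0.4 kcal/mol in eight cases of ten; the barriers themselves move no further in this class: 0.2 kcal/mol in the median against 0.2 kcal/mol; the 0.4 kcal/mol comes from the spread of the gaps' moves and holds nothing of the error of either level.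

Here the gap moves by 0.2 kcal/mol and so lies within the 0.4 kcal/mol that eight of ten keep; the order of the two holds, with the ethyl member the lower at M06-2X/def2-TZVP as at ωB97M-V/def2-TZVP.

How often such an estimate holds was counted on some computed cases of the class; for further cases it may hold less often.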